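`O=c1o[cH:9][cH:3][cH:6][cH:5]1.C/[CH:2]=[CH:8]/C>>C[C@@H:2]1[C@H:5]2C(=O)O[C@H:9]([CH:3]=[CH:6]2)[C@H:8]1C`

`O=c1o[cH:9][cH:3][cH:6][cH:5]1.C/[CH:8]=[CH:2]/C(F)(F)F>>C[C@@H:8]1[C@@H:9]2OC(=O)[C@@H:5]([CH:6]=[CH:3]2)[C@H:2]1C(F)(F)F`

The two reactions shown share their class: either one, taken from left to right as drawn, is a Diels-Alder reaction of a 2-pyrone with an alkene.

The methyl member and the trifluoromethyl member have the same pyrone on the left-hand side, with C9 bound to the ring oxygen and C5 bound to the carbonyl carbon. The second molecule on that side, in each member, is an open-chain alkene with the double bond C2-C8 and a methyl group on C8. The right-hand side of each member is one bridged bicyclic lactone: a six-membered carbocycle of C5, C6, C3, C9, C8 and C2, with the ester unit spanning C5 and C9. Two bonds are present on the right-hand side that the left-hand side lacks, C5-C2 and C9-C8. C2-C8 drops to a single bond, C5-C6 and C3-C9 each drop to a single bond, and C6-C3 rises to a double bond. The one group changed stands on C2: a methyl group in the methyl member, a trifluoromethyl group in the trifluoromethyl member. It sits directly on an atom whose bonds change, on both sides of the reaction. On the left-hand side C2 is an alkene carbon; on the right-hand side C2 is a ring carbon bound to C5 and C8.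

Right-hand side less left-hand side, taken between the separate, relaxed molecules of the two sides: that is either member's reaction energy; the four reaction energies are electronic energies, computed for the gas phase; the same structures, those optimised at B3LYP-D3(BJ)/def2-SVP, are used at both levels; reaction energies are ranked with their signs, the more negative being the lower, and not ranked at 1.0 kcal/mol or less apart.

The methyl member has a reaction energy of -25.1 kcal/mol at B3LYP-D3(BJ)/def2-SVP, the trifluoromethyl member one of -27.2 kcal/mol, so that the trifluoromethyl member lies 2.1 kcal/mol lower.

At ωB97M-V/def2-TZVP the reaction energy of the methyl member is -30.3 kcal/mol and that of the trifluoromethyl member -31.1 kcal/mol; neither is named as the lower, since 0.8 kcal/mol is too close to call.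

Run the trifluoromethyl member's reaction forwards and the methyl member's backwards, on paper: the energy of that exchange is the trifluoromethyl member's reaction energy less the methyl member's.

On going from B3LYP-D3(BJ)/def2-SVP to ωB97M-V/def2-TZVP the reaction energy of the methyl member shifts by -5.2 kcal/mol, the one of the trifluoromethyl member by -3.9 kcal/mol; the difference was -2.1 kcal/mol and becomes -0.8 kcal/mol: a change of 1.3 kcal/mol.

Within the class (178 counted pairs from 125 reactions), signs aside, the median is 5.2 kcal/mol for a reaction energy's shift and 0.6 kcal/mol for a difference's change, and 1.3 kcal/mol bounds the change in eight pairs out of ten; 124 pairs can be ranked at B3LYP-D3(BJ)/def2-SVP, and at ωB97M-V/def2-TZVP the ranking is unchanged in 101, reversed in none and lost, as too close, in 23; that count includes this pair.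

If a further pair from the class is to be judged, carry the difference at B3LYP-D3(BJ)/def2-SVP over unchanged; eight times out of ten the difference at ωB97M-V/def2-TZVP lies within 1.3 kcal/mol of that; of the 124 ranked pairs the ranking survives in 101; for a single reaction energy the median shift is 5.2 kcal/mol, two times the difference's 0.6 kcal/mol or more; what is measured is the change of level, not the error of either level.

Carried over unchanged, this pair's difference would be off by 1.3 kcal/mol, within the 1.3 kcal/mol allowed; the ranking that can be given at B3LYP-D3(BJ)/def2-SVP, with the trifluoromethyl member lower, is too close to call at ωB97M-V/def2-TZVP.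

How often such an estimate holds was counted on some computed cases of the class; for further cases it may hold less often.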